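The question: for the step `C1C[C@H:8]2[N:2]=[N:3][C@@H:9]1[CH:4]=[N:1]2>>C1C[CH:8]=[N:1][CH:4]=[CH:9]1.[N:3]#[N:2]`, how high is the barrier, how long are the two breaking carbon-nitrogen bonds at the transition state, and does that transition state lie nearer the reactant or the products?

The forecaster thought that the azo bridge would leave as dinitrogen, and that so exceptionally stable a fragment would give the step a large driving force. As drawn, from left to right, this step is a retro-Diels-Alder loss of dinitrogen from the bicyclic adduct of an azine and an alkene.

In the drawn reactant, C8 and C9 are the two bridgeheads. They are joined by the azo bridge of N2 and N3, by the imine bridge of C4 and N1, and by two methylene carbons. Both C9-N3 and N2-C8 break. N3-N2 becomes the triple bond of dinitrogen, C9-C4 and C8-N1 rise to double bonds, and N1-C4 drops to a single bond. What remains is a six-membered ring with two conjugated double bonds.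

The forecaster reasoned that so strongly exothermic a step should have an early transition state. The forecaster pictured the two carbon-nitrogen bonds as only moderately stretched there, and it pictured the azo bond as still some way from a triple bond. The forecaster reasoned that N1 would make the two breaking bonds inequivalent. It argued that C8 would become an imine carbon, and that the lone pair on N1 should stabilise the electron deficiency developing there. It expected N2-C8 to be the longer of the two breaking bonds, since C9 would only become part of a simple alkene. For the energy, the forecaster reasoned that an azo bridge beside unsaturation should lose dinitrogen more easily than a saturated counterpart. The forecaster inferred that the conjugation gained in the ring left behind would ease the loss as well.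

The calculation locates a saddle point with a single imaginary frequency of 514i cm-1. The reactant has C9-N3 measuring 1.51 Å at the reactant end of the path and N2-C8 measuring 1.51 Å. The optimised transition state has C9-N3 measuring 1.86 Å at the transition state. The forecast of 2.05 Å for C9-N3 is 0.19 Å longer than the calculated value. The same structure has N2-C8 measuring 1.79 Å. The forecast of 2.25 Å for N2-C8 is 0.46 Å longer than the calculated value. N2-C8 at the transition state, 1.79 Å, is shorter than C9-N3, 1.86 Å. The forecast that N2-C8 would be the longer of the two does not hold.

How far have the bonds come at this point? For this question, the charges are IAO charges and the bond orders are of Wiberg's kind, in the IAO basis, at B3LYP-D3(BJ)/def2-SVP. The two breaking bonds stand at a C9-N3 bond order of 0.56 at the transition state and an N2-C8 bond order of 0.59. The departing nitrogens show an N3-N2 bond order of 2.34. Around the ring, the saddle point has a C9-C4 bond order of 1.26 and a C8-N1 bond order of 1.28, beside an N1-C4 bond order of 1.57. C9-N3 has made 41% of its change in bond order, and N2-C8 has made 37% of its change in bond order. The two breaking bonds have made 39% of their change in bond order on average. C9-N3 and N2-C8 are about equally far along at the transition state. Along the path the bonds change in one stage. The blind forecast that the transition state would be early holds: the saddle point is early.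

Now the energies. Unless something else is named, an energy here is an electronic energy at M06-2X/def2-TZVP on geometries from B3LYP-D3(BJ)/def2-SVP in the gas phase, and a barrier is counted from the minimum at the reactant end of the path. For the whole step, the calculation arrives at a reaction energy in electronic energy between the minima at the two ends of the path at M06-2X/def2-TZVP//B3LYP-D3(BJ)/def2-SVP in the gas phase that comes to -36.1 kcal/mol. The climb to the saddle point comes out as a barrier of 10.1 kcal/mol in electronic energy above the minimum at the reactant end of the path at M06-2X/def2-TZVP//B3LYP-D3(BJ)/def2-SVP in the gas phase. The blind forecast of 24.0 kcal/mol for the barrier in electronic energy above the minimum at the reactant end of the path at M06-2X/def2-TZVP//B3LYP-D3(BJ)/def2-SVP in the gas phase lies 13.9 kcal/mol over the calculated value.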